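How far along its path does the saddle point of `O=[C:2]=[CH:1]F.COC(C[CH:5]=[O:6])OC>>COC(C[C@H:5]1[C@@H:1](F)[C:2](=O)[O:6]1)OC` lie, and does this step go with its class?

Let us begin with the bonds and take them one at a time. Two new bonds have to be made. C1-C5 joins the ketene carbon that carries the fluorine to the carbonyl carbon of the aldehyde. C2-O6 joins the ketene carbon that carries the doubly bound oxygen to the aldehyde oxygen. Nothing breaks outright in this step. In the ketene, C1-C2 drops to a single bond. In the aldehyde, C5-O6 drops to a single bond.

As drawn, from left to right, this step is a [2+2] cycloaddition of a ketene with a carbonyl compound to a beta-lactone.

Now let us read the molecules atom by atom, as drawn. The ketene partner is `O=[C:2]=[CH:1]F`, a small molecule of three heavy atoms in its chain plus one fluorine. C1 bears that fluorine and one hydrogen, and C2 bears no hydrogen at all: its remaining partner is the doubly bound oxygen, which takes no part in the new bonds and is still there as a carbonyl oxygen in the product.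

The other partner is `COC(C[CH:5]=[O:6])OC`, an aldehyde. C5 bears one hydrogen and a methylene group, and O6 bears nothing beyond its bond to C5. Next to that methylene group stands a carbon with one hydrogen and two methoxy groups, a dimethyl acetal. This acetal carbon is two bonds away from C5 and is untouched by the step, as are both of its methoxy groups.

The product is `COC(C[C@@H:5]1[O:6][C:2](=O)[C@@H:1]1F)OC`, which contains a four-membered lactone ring. Going round that ring, the atoms are C1, C2, O6 and C5. C1 still carries its fluorine and its hydrogen, C2 is now the carbonyl carbon of the lactone, O6 is the ring oxygen, and C5 still carries its hydrogen and the side chain ending in the acetal. The product is drawn with a defined configuration at both C1 and C5.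

At B3LYP-D3(BJ)/def2-SVP in the gas phase: electronic energies, counted from the complex of the two partners; a bond's progress is the share made of its change in Wiberg bond order between the path's two ends. 18.6 kcal/mol is the barrier, -38.3 kcal/mol the reaction energy. The saddle point in numbers: C1-C5 2.48 Å (bond order 0.30) and C2-O6 1.55 Å (bond order 0.67). The 342 steps of its class, computed alike, have a median of 34% for how far the two forming bonds have come at the saddle point, and eight of ten lie between 29% and 41%; here it is 47% on the mean: this step lies over the upper end of that span. Cut in two at their median reaction energy, -30.7 kcal/mol, these steps part so: the more downhill half has its saddle points at a median of 32%, the other half at 36%: 4 points apart, the more downhill half the less far along, but step by step the tie is weak (a correlation of +0.33 between reaction energy and progress; under +0.50): in this class the two halves do not part clearly; this step is of the more downhill half. From class to class: of the 87 classes computed alike, the third whose median reaction energies are the most downhill (-107.9 kcal/mol to -31.5 kcal/mol) has its classes' saddle points at a median of 27%, the middle third 39%, the third at the uphill end (-9.5 kcal/mol to +39.7 kcal/mol) 51%; this step's class, at -30.7 kcal/mol, is of the middle third; for related steps textbooks know this direction, the more downhill the earlier the saddle point, as the Hammond postulate. A next step of this step's class has 7 points to allow for around the class's median: eight of ten or more of its steps keep within that.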